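`[H]/N=[c:4]1\[n:5][c:8](C)[c:3]1=O>>C[C:8]#[N:5].N=[C:4]=[C:3]=O`

Which of the two ring bonds that must go has come furthest at the transition state: the one between the imine-bearing carbon and the ring nitrogen, or the one between the carbonyl carbon and the methyl-bearing carbon?

As drawn, the starting material is a four-membered ring of three carbons and one nitrogen, with a carbonyl group, an exocyclic imine and a methyl group on its carbons. It splits into acetonitrile and an imino ketene: C3-C8 breaks and C4-N5 breaks. With two molecules coming out of one ring, at the product end of the path the product molecules lie side by side in one complex.

Reactant end of the path, transition state, product end: in that order, the Wiberg orders (IAO basis, at B3LYP-D3(BJ)/def2-SVP) of the bonds that change: C3-C8 0.93, 0.41, 0.00; C4-N5 0.98, 0.17, 0.00; C3-C4 0.89, 1.28, 1.62; C8-N5 1.72, 2.41, 2.88.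

C4-N5 joins the imine-bearing carbon to the ring nitrogen, and C3-C8 joins the carbonyl carbon to the methyl-bearing carbon. In the calculation, at the transition state C4-N5, which breaks, has gone through 83% of its change in bond order, the most among the bonds that form or break, and C3-C8, which breaks, through 56%, the least.

Again reactant end, transition state, product end of the path: the labelled atoms' IAO charges, at B3LYP-D3(BJ)/def2-SVP, in e: C3 0.32, 0.27, 0.33; C4 0.20, 0.09, -0.03; N5 -0.29, -0.24, -0.25; C8 0.15, 0.14, 0.15.

C4 is the ring carbon that holds the exocyclic imine, sitting between the carbonyl carbon and the ring nitrogen; in the imino ketene it is the middle carbon next to the imine nitrogen. For this atom the computed charges show that on the way to the transition state C4 has become more negative by 0.11 e: the largest such shift among the labelled atoms.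

By the transition state about half of the shift in charge on the labelled atoms has taken place.

Added up over the changing bonds that end at one atom, the Wiberg orders at the reactant end of the path, at the transition state and at the product end come to: C4 (C4-N5 and C3-C4): 1.87, 1.45, 1.62, lowest at the transition state.

Opening the ring of the starting material across C3-C8 and C4-N5 costs, by the calculation, a 52.3 kcal/mol barrier in electronic energy above the minimum at the reactant end of the path at ωB97M-V/def2-TZVP//B3LYP-D3(BJ)/def2-SVP in the gas phase.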